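Two reactions sit on my desk, drawn with their reacting atoms labelled: the first reaction is `C[C:5](/C(N)=C\O)=[O:7].[CH4:1]>>C[C:5](/C(N)=C\O)([OH:7])[CH3:1]`, and the second reaction is `O[C:8](O)=[O:4].[H]/N=[CH:11]\[CH:6]=N/[H]>>[H]/N=[CH:11]\[O:4][C:8](O)(O)/[CH:6]=N\[H]`.

Start with the first reaction, and read it the way I read any scheme: what goes in, then what has moved. The ketone is `C[C:5](/C(N)=C\O)=[O:7]`, and the other reactant is methane, `[CH4:1]`. The ketone's carbonyl carbon, C5, carries a methyl group and an alkene carbon. That alkene carbon bears an amino group, and the far end of the double bond bears a hydroxyl group. The carbonyl oxygen is O7. Methane brings nothing but carbon and hydrogen: its carbon is C1, and the hydrogen that takes part is H1.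

Now read across the arrow. C5-C1 forms, O7-H1 forms, C1-H1 breaks, and C5-O7 drops to a single bond. Methane is split across the carbonyl group: its carbon goes to C5 and H1 goes to O7. C1 keeps its other three hydrogens and ends as a second methyl group on C5. The product, `C[C:5](/C(N)=C\O)([OH:7])[CH3:1]`, is a tertiary alcohol. C5 now has four neighbours: two methyl carbons, the alkene carbon and O7. The methyl group already on the ketone takes no part, and the amino group, the alkene and the far hydroxyl group look the same on both sides of the arrow. Every atom on the left reappears on the right. At the transition state the reacting atoms make up a ring of four atoms: C5, O7, H1 and C1.

The level is ωB97M-V/def2-TZVP on geometries from B3LYP-D3(BJ)/def2-SVP in the gas phase throughout; each barrier is counted from the separated molecules. A frequency calculation at B3LYP-D3(BJ)/def2-SVP gives the zero-point and thermal terms; the temperature is 298.15 K. From electronic energy to free energy, the first reaction's barrier in kcal/mol reads 87.6 (electronic energy), 85.8 (zero-point energy added), 85.0 (enthalpy), 94.8 (free energy, harmonic, 1 atm), 93.2 (free energy, low modes after Grimme, 1 M).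

The second reaction starts from different stock altogether. In goes carbonic acid, `O[C:8](O)=[O:4]`, alongside the diimine `[H]/N=[CH:11]\[CH:6]=N/[H]`. Carbonic acid has one central carbon, C8, with two hydroxyl groups and a double bond to O4. The diimine is a short chain: two imine carbons, C6 and C11, joined directly, each with one hydrogen and a double bond to a nitrogen that carries its own hydrogen.

Across the arrow, C8-C6 forms, O4-C11 forms, C6-C11 breaks, and C8-O4 drops to a single bond. I read that as the acid's carbonyl group slotting into the diimine's central link: the chain now runs from C6 through C8 and O4 to C11. The product is `[H]/N=[CH:11]\[O:4][C:8](O)(O)/[CH:6]=N\[H]`. It keeps both imine groups and both hydroxyl groups, and O4 now bridges C8 and C11. C8 ends with four neighbours: two hydroxyl oxygens, O4 and C6. C11 still carries its hydrogen and its nitrogen, but O4 has taken the place of C6 beside it. Here too the reacting atoms make up a ring of four atoms at the transition state: C8, O4, C11 and C6.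

For the second reaction, in kcal/mol: 88.5 in electronic energy, 86.5 with zero-point energy, 86.3 as an enthalpy, 97.7 as a free energy (harmonic, 1 atm), 96.1 as a free energy (low modes after Grimme, 1 M). At 298.15 K a move of the standard state from 1 atm to 1 M takes 1.9 kcal/mol (RT ln 24.46) off both free-energy barriers: two molecules become one saddle point in each reaction. What is left of the last step once the standard state is set aside, +0.3 in the first reaction and +0.3 kcal/mol in the second, is the low modes' treatment after Grimme.

Set the two schemes next to each other and a common shape stands out. In each drawing a carbonyl carbon picks up a new carbon neighbour, its oxygen picks up a new partner, and a bond of the other reactant is opened across the carbonyl group. Much else differs. One carbonyl group belongs to a ketone, the other to an acid with two hydroxyl groups on the same carbon. The bond opened is a carbon-hydrogen bond in methane and a carbon-carbon bond in the diimine. One product is a tertiary alcohol with a new hydroxyl group, the other a chain with a new carbon-oxygen-carbon link. Then look at where the hydrogens sit: methane hands one over to the ketone oxygen, and in the acid and the diimine each hydrogen stays on the atom that carried it.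

In the first reaction a hydrogen is among the atoms whose bonds form or break, in the second reaction none is; both start from two molecules and end as one; the two are paired because their electronic barriers lie within 5.0 kcal/mol, their heavy atoms within three, they share no molecule and are not of one class. In electronic energy the two barriers lie within 1.0 kcal/mol of each other; in free energy (low modes after Grimme, 1 M) the second reaction's is the higher by 2.9 kcal/mol. Step by step, the first reaction's barrier less the second's changes by +0.2 with zero-point energy, by -0.6 on the way to enthalpy, by -1.6 on the way to free energy and by 0.0 kcal/mol in the last step: together -2.0 kcal/mol, from -0.9 kcal/mol in electronic energy to -2.9 kcal/mol in free energy (low modes after Grimme, 1 M); a plus raises the first reaction's barrier against the second's. No other step moves the gap as far as the step to free energy does; in 42 of every 100 pairs of this kind (a hydrogen at the changing bonds in one reaction alone; both from two molecules to one) chosen as this one is, computed alike, in which one step leads at all, the same step leads. Going from enthalpy to free energy (harmonic, 1 atm) moves the second reaction's barrier by +11.4 and the first reaction's by +9.8 kcal/mol: the second reaction's step is the higher by 1.6 kcal/mol. Of the first reaction's step of +9.8 kcal/mol from enthalpy to free energy (harmonic, 1 atm), translation gives +10.1, rotation +2.7, the vibrations -3.0 kcal/mol. The second reaction: translation +10.7, rotation +4.8, vibrations -4.1 kcal/mol: together the step of +11.4 kcal/mol from enthalpy to free energy (harmonic, 1 atm). The gap between the two steps comes from the motion of whole molecules (translation and rotation), 2.7 kcal/mol; 1.1 kcal/mol of it is taken back by the vibrations; the larger of the two differences comes from the motion of whole molecules in 82 of 100 pairs of this kind in which this step leads. In 67 of 100 pairs of this kind the zero-point step is the lower where a hydrogen is among the atoms whose bonds form or break; in this pair the two zero-point steps are about the same; here every pair of the kind is counted, whichever step leads, and only the two zero-point steps are compared.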